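I look at `C=[C:8](C)[C:6](=O)[N:5]=[C:1]=N` and at `[H]/N=[C:1](/[N:5]=[C:6]=O)[C:8](=C)C`, and I begin with what the forecaster thought on seeing them. The forecaster pictured an isopropenyl carbon that would hand itself from one carbon to another inside a small ring. I write the whole step down: `C=[C:8](C)[C:6](=O)[N:5]=[C:1]=N>>[H]/N=[C:1](/[N:5]=[C:6]=O)[C:8](=C)C`.

I read the drawings myself. In the reactant C8 is bonded to C6. In the product C8 is bonded to C1. N5 is bonded to both C1 and C6 in each drawing. C8-C6 breaks. C1-C8 forms. The reacting atoms C8, C6, N5 and C1 make a ring of four at the saddle point. That much is fixed.

Now the forecaster's reasoning on the height. The forecaster reasoned that a ring of four atoms should be costly, since the migrating carbon would have to hold on to two carbons at once through poor overlap. It thought the pi system of the alkenyl group could stabilise the bridging arrangement somewhat. The forecaster held that C1 would accept the new bond readily. It reasoned that C6 should let its carbon substituent go with some ease, because its carbonyl would turn into a cumulated isocyanate. The forecaster concluded that these helps would keep the cost in check.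

Next the geometry. The forecaster argued that breaking and forming should be strongly coupled in so small a ring, so the two partial bonds would come out nearly symmetric. It expected the breaking bond to be a little shorter than the forming one. The forecaster judged that the transition state should be central.

I commit to that and turn to the calculation. I take the geometry ahead of the energies. The calculation gives 1.83 Å for C1-C8 and 1.78 Å for C8-C6 at the transition state. For bond orders I need a convention: charges are IAO charges and bond orders are Wiberg bond orders in the IAO basis, at B3LYP-D3(BJ)/def2-SVP on the data set's geometries. The calculation gives C1-C8 with a bond order of 0.51 at the transition state and C8-C6 with a bond order of 0.55. On how much of the change is made: the two forming and breaking bonds have made 47% of their change in bond order on average.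

Now I need energies, and again a convention: what follows is electronic energy at B3LYP-D3/TZVP in the gas phase wherever nothing else is named, with each barrier counted from the reactant as the data set optimised it on its own. The energies are the RGD1 data set's own, at B3LYP-D3/TZVP; the set assigned the saddle point to this reaction with a trained classifier and reports no path followed from it at a DFT level; bond orders and charges are ours, at B3LYP-D3(BJ)/def2-SVP on the data set's geometries. The calculation gives a 58.0 kcal/mol barrier in electronic energy at B3LYP-D3/TZVP in the gas phase (above the reactant as the data set optimised it on its own). For the balance of the two sides it gives a reaction energy of -7.3 kcal/mol in electronic energy at B3LYP-D3/TZVP in the gas phase (between the molecules of the two sides, each as the data set optimised it on its own). For the way back it gives a 65.3 kcal/mol reverse barrier in electronic energy at B3LYP-D3/TZVP in the gas phase (above the product as the data set optimised it on its own).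

I go through the guesses one at a time. On the height: the blind forecast of 33.0 kcal/mol for the barrier in electronic energy at B3LYP-D3/TZVP in the gas phase (above the reactant as the data set optimised it on its own) came out 25.0 kcal/mol too low. On the forming bond: the blind forecast of 2.05 Å for C1-C8 at the transition state came out 0.22 Å too long. On the breaking bond: the forecast of 1.95 Å for C8-C6 came out 0.17 Å too long. On the position of the saddle point: the blind forecast that the transition state would be central holds: this is a central transition state.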